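`F[C:5]([CH:1]=[CH2:4])=[CH2:2].Clc1ccccc1[CH:7]=[O:8]`

On the page, fluorine sits on C5, bonded to both C1 and C2, and a ring with a chlorine ortho to the aldehyde sits on the carbonyl carbon C7: `F[C:5]([CH:1]=[CH2:4])=[CH2:2].Clc1ccccc1[CH:7]=[O:8]>>F[C:5]1=[CH:1][CH2:4][O:8][C@H:7](c2ccccc2Cl)[CH2:2]1`. The methylene ends C2 and C4 carry only hydrogen, and O8 is the carbonyl oxygen. Two bonds form, C2-C7 and C4-O8. C5-C1 rises to a double bond, while C1-C4, C2-C5 and C7-O8 drop to single bonds. The drawn product has a six-membered ring with the fluorine on its double bond.

As drawn, from left to right, this step is a hetero-Diels-Alder reaction of a diene with a heterodienophile.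

The forecaster reasoned that a carbonyl was a poor dienophile next to an alkene. It expected the withdrawing aryl group to ease the barrier slightly, and it thought that the presence of that ring at C7 would limit the gain. The forecaster expected a clearly downhill reaction since two pi bonds became two sigma bonds. It reasoned that the new carbon-oxygen single bond would give back only part of the strong carbonyl pi bond. It also expected the lost conjugation between aldehyde and aryl ring to cost something.

Now the height of the climb. Unless something else is named, barriers are counted from the separated molecules and given in electronic energy, in the gas phase, at ωB97M-V/def2-TZVP//B3LYP-D3(BJ)/def2-SVP. The path computed for this step runs through the exo saddle point, though the endo one is lower in energy. The calculation gives a barrier of 24.2 kcal/mol above the separated molecules, in electronic energy at ωB97M-V/def2-TZVP//B3LYP-D3(BJ)/def2-SVP in the gas phase. The blind forecast of 27.0 kcal/mol for the barrier in electronic energy above the separated molecules at ωB97M-V/def2-TZVP//B3LYP-D3(BJ)/def2-SVP in the gas phase came out 2.8 kcal/mol too high.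

That figure treats the atoms as standing still. Zero-point energy is the vibrational energy that a molecule keeps even at absolute zero. With that term included, the saddle point stands at a barrier of 26.0 kcal/mol above the separated molecules, in electronic energy with zero-point energy at ωB97M-V/def2-TZVP//B3LYP-D3(BJ)/def2-SVP in the gas phase. Enthalpy brings a barrier of 25.1 kcal/mol above the separated molecules, in enthalpy at ωB97M-V/def2-TZVP//B3LYP-D3(BJ)/def2-SVP in the gas phase. The move to free energy brings a barrier of 39.3 kcal/mol above the separated molecules, in free energy (harmonic, 1 atm) at ωB97M-V/def2-TZVP//B3LYP-D3(BJ)/def2-SVP in the gas phase. Treating the low modes after Grimme gives a barrier of 40.2 kcal/mol above the separated molecules, in free energy (low modes after Grimme, 1 atm) at ωB97M-V/def2-TZVP//B3LYP-D3(BJ)/def2-SVP in the gas phase. Changing the standard state as well gives a barrier of 38.3 kcal/mol above the separated molecules, in free energy (low modes after Grimme, 1 M) at ωB97M-V/def2-TZVP//B3LYP-D3(BJ)/def2-SVP in the gas phase.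

All of these count from the separated molecules. The minimum at the reactant end of the path is the complex of the two partners, a starting point of its own. From there the calculation has a barrier of 27.1 kcal/mol above the complex of the two partners, in electronic energy at ωB97M-V/def2-TZVP//B3LYP-D3(BJ)/def2-SVP in the gas phase. In free energy the same start gives a barrier of 30.4 kcal/mol above the complex of the two partners, in free energy (low modes after Grimme, 1 M) at ωB97M-V/def2-TZVP//B3LYP-D3(BJ)/def2-SVP in the gas phase. Counted from the complex of the two partners the barrier in electronic energy at B3LYP-D3(BJ)/def2-SVP in the gas phase is 4.3 kcal/mol higher than counted from the separated molecules. The depth of the complex is no sharp number here: in a double-zeta basis close partners borrow each other's basis functions, and that lowers both the complex and the transition state by a few kcal/mol against the separated molecules.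

Last comes the place where the step leads. The two ends of the path show a -23.6 kcal/mol reaction energy between the minima at the two ends of the path, in electronic energy at ωB97M-V/def2-TZVP//B3LYP-D3(BJ)/def2-SVP in the gas phase. The step also has a -26.4 kcal/mol reaction energy between the separate, relaxed molecules of the two sides, in electronic energy at ωB97M-V/def2-TZVP//B3LYP-D3(BJ)/def2-SVP in the gas phase. The blind forecast of -17.0 kcal/mol for the reaction energy in electronic energy between the separate, relaxed molecules of the two sides at ωB97M-V/def2-TZVP//B3LYP-D3(BJ)/def2-SVP in the gas phase came out 9.4 kcal/mol too high.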